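What can be said about this barrier before anything is computed for this molecule? A bench chemist starts with the drawings. The starting material is `[H]/[N:2]=[C:9](/[CH:4]=[N:7]/O)[NH:1]C`, and it goes to `C[NH:1][N:7](O)[CH:4]=[C:9]=[NH:2]`. In the reactant the central carbon C9 carries three things: the imine nitrogen N2, the methylamino nitrogen N1, and the carbon C4 of the oxime arm. C4 is double-bonded to N7, and N7 bears the hydroxyl group. In the product N1 has left C9 and sits on N7. Read as bonds, N1-N7 forms and N1-C9 breaks. The rest of the skeleton adjusts around this shift: C4-N7 drops to a single bond, and C9-C4 rises to a double bond, which leaves C9 doubly bonded on both sides. N1, C9, C4 and N7 make up a ring of four atoms at the transition state, with N2 outside it.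

Is there a set of related shifts to lean on, and what ties them together?

The class is defined by the bonds that form, break and change their bond order (N1-N7 forms, N1-C9 breaks, and C9-C4 and C9-N2 and C4-N7 change their bond order), by one reactant molecule and by the RGD1 data set, computed anew at B3LYP-D3(BJ)/def2-SVP; nothing else is shared by rule. The numbers of the class are counted over 43 of the reactions of this class from the RGD1 data set that we have computed anew, each with a path of our own that joins its two ends.

Geometry comes first. How far apart do the migrating nitrogen and its two partners stand at such saddle points? The related reactions show a median N1-N7 length of 1.81 Å at the transition states of the class and a median N1-C9 length of 1.57 Å. These medians can be carried over to the present molecule and then checked against its own optimised saddle point. For the new bond, the class card's estimate of 1.81 Å for N1-N7 at the transition state, made without this reaction, came out 0.09 Å too long. For the bond being given up, the class card's estimate of 1.57 Å for N1-C9 at the transition state, made without this reaction, came out 0.01 Å too long. The optimised structure itself has N1-N7 at 1.72 Å and N1-C9 at 1.56 Å at the transition state.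

Which of the two events has come further at that point? A word on the yardstick is needed here: bond orders are Wiberg bond orders in the IAO basis, at B3LYP-D3(BJ)/def2-SVP. By that yardstick, N1-N7 is further along than N1-C9 at the transition state, and along the path the saddle point is central.

Now the energies, and one convention to settle before them: what follows is electronic energy at ωB97M-V/def2-TZVP on geometries from B3LYP-D3(BJ)/def2-SVP in the gas phase wherever nothing else is named, with each barrier counted from the minimum at the reactant end of the path. How high does a shift like this sit among its relatives? The anchor is a median barrier of the class of 86.4 kcal/mol in electronic energy above the minimum at the reactant end of the path, and toward the top of the spread stands a 90th-percentile barrier of the class of 97.6 kcal/mol. What does that say for the present molecule once it is taken out of the count? Here the class card's estimate of 86.3 kcal/mol for the barrier in electronic energy above the minimum at the reactant end of the path at ωB97M-V/def2-TZVP//B3LYP-D3(BJ)/def2-SVP in the gas phase, made without this reaction, came out 0.2 kcal/mol too low. How far can such an estimate be trusted across the set? The test of leaving members out returns a mean absolute error of 9.7 kcal/mol for the card's own estimate of the barrier in electronic energy (the median of the other members), each member left out in turn, and for 28% of the members the left-out estimate lies within two kcal/mol of the calculated barrier.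

What does the product side look like among the relatives? They show a median reaction energy of the class of 54.1 kcal/mol in electronic energy. For the molecule in hand, the calculation finds a reaction energy of 51.2 kcal/mol in electronic energy between the minima at the two ends of the path at ωB97M-V/def2-TZVP//B3LYP-D3(BJ)/def2-SVP in the gas phase. Its own climb to the saddle point comes out as an 86.5 kcal/mol barrier in electronic energy above the minimum at the reactant end of the path at ωB97M-V/def2-TZVP//B3LYP-D3(BJ)/def2-SVP in the gas phase.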